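`[CH2:9]=[N+:6]=[N-:4].CCOC(=O)[C:8]1=[CH:5]CCCC1`

Question: as the group on C8 changes across five members of one cycloaddition, which other computed quantity changes along with the barrier?

Take first the ethoxycarbonyl member, `[CH2:9]=[N+:6]=[N-:4].CCOC(=O)[C:8]1=[CH:5]CCCC1>>CCOC(=O)[C@:8]12CCCC[C@H:5]1[CH2:9][N:6]=[N:4]2`, and the ethoxy member, `[CH2:9]=[N+:6]=[N-:4].CCO[C:8]1=[CH:5]CCCC1>>CCO[C@:8]12CCCC[C@H:5]1[CH2:9][N:6]=[N:4]2`. Both start from the same three-atom partner, `[CH2:9]=[N+:6]=[N-:4]`, whose chain runs from C9 through N6 to N4. As drawn, N6 carries a formal positive charge and N4 a formal negative charge. C9 bears two hydrogens. The other partner is a ring of six carbon atoms with a double bond between C5 and C8.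

The two new bonds are C9-C5 and N4-C8. As drawn, C5-C8 drops to a single bond, and C9-N6 drops to a single bond. In the product neither nitrogen carries a formal charge. The carbon ring stays whole, and a second ring of C5, C8, N4, N6 and C9 is fused to it at C5-C8. All five members share these bond changes and these labels. At the transition state the reacting atoms form a ring of five atoms in every member.

What differs is the group on C8. C5 bears a hydrogen in every member, and the varied group stands directly on a reacting atom, the carbon that takes up N4. In the ethoxycarbonyl member a carbonyl carbon is bonded to C8, and the ethoxy oxygen sits on that carbonyl carbon. In the ethoxy member an oxygen is bonded to C8, and the group contains no carbonyl. The methoxycarbonyloxy member, `COC(=O)O[C:8]1=[CH:5]CCCC1`, also has an oxygen on C8, and that oxygen is bonded to a carbonyl carbon. The 1,3-dioxolan-2-yl member, `[CH:5]1=[C:8](C2OCCO2)CCCC1`, has a carbon on C8 that bears two ring oxygens, and it contains no carbonyl. The acetoxymethyl member, `CC(=O)OC[C:8]1=[CH:5]CCCC1`, has a methylene carbon on C8, then an oxygen, then a carbonyl carbon.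

Two groupings can be read from these drawings. By the atom bonded to C8, the ethoxy and methoxycarbonyloxy members have oxygen there, and the ethoxycarbonyl, 1,3-dioxolan-2-yl and acetoxymethyl members have carbon there. By the carbonyl, three members contain one, at a different place in each group, and the ethoxy and 1,3-dioxolan-2-yl members contain none.

The open questions are these. How high is each barrier? Does the reaction energy change along with it? What do the two forming bonds look like at the transition state?

For the energies, here the level is ωB97M-V/def2-TZVP//B3LYP-D3(BJ)/def2-SVP in the gas phase, energies are told in electronic energy and a barrier is measured from the separated molecules, save where something else is named. The barriers of the five members cover a range of 10.4 kcal/mol between the lowest and the highest value of the barrier in electronic energy above the separated molecules at ωB97M-V/def2-TZVP//B3LYP-D3(BJ)/def2-SVP in the gas phase in the series. In the calculation, in rising order of the barrier in electronic energy above the separated molecules at ωB97M-V/def2-TZVP//B3LYP-D3(BJ)/def2-SVP in the gas phase: the ethoxycarbonyl member, 13.8 kcal/mol; the 1,3-dioxolan-2-yl member, 18.2 kcal/mol, and the acetoxymethyl member, 18.3 kcal/mol, about the same; the methoxycarbonyloxy member, 19.7 kcal/mol; the ethoxy member, 24.2 kcal/mol.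

Now the reaction energies. Across the five members, in rising order of the reaction energy in electronic energy between the separate, relaxed molecules of the two sides at ωB97M-V/def2-TZVP//B3LYP-D3(BJ)/def2-SVP in the gas phase: the 1,3-dioxolan-2-yl member, -39.5 kcal/mol; the methoxycarbonyloxy member, -38.4 kcal/mol, and the acetoxymethyl member, -37.5 kcal/mol, about the same; the ethoxy member, -36.2 kcal/mol; the ethoxycarbonyl member, -34.2 kcal/mol.

Does the reaction energy go along with the barrier here?

Among the five members, in four of the eight pairs that differ in both, the lower barrier in electronic energy above the separated molecules at ωB97M-V/def2-TZVP//B3LYP-D3(BJ)/def2-SVP in the gas phase goes with the lower reaction energy between the separate, relaxed molecules of the two sides, in the other four with the higher: the two do not go one way together; in one further pair the barrier differs though the reaction energy does not.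

Next come the forming bonds at the saddle point. For the measure of their progress, by bond order is meant the Wiberg bond order in the IAO basis, at B3LYP-D3(BJ)/def2-SVP. Where on the path does the saddle point stand? The transition state is early in all five members.

How far have the two forming bonds come in each group of members? For the two members with oxygen on C8, on average the two forming bonds stand at 32% of their change in bond order at the transition state of the ethoxy member, and on average the two forming bonds stand at 34% of their change in bond order at the transition state of the methoxycarbonyloxy member. For the three members with carbon on C8, on average the two forming bonds stand at 33% of their change in bond order at the transition state of the ethoxycarbonyl member; on average the two forming bonds stand at 33% of their change in bond order at the transition state of the 1,3-dioxolan-2-yl member; on average the two forming bonds stand at 33% of their change in bond order at the transition state of the acetoxymethyl member.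

The two distances come one at a time. For the new bond at C5, in rising order of the length of C9-C5 at the transition state: the ethoxycarbonyl member, 2.11 Å; the acetoxymethyl member, 2.19 Å, and the ethoxy member, 2.21 Å, and the methoxycarbonyloxy member, 2.21 Å, and the 1,3-dioxolan-2-yl member, 2.22 Å, about the same. For the new bond at C8, in rising order of the length of N4-C8 at the transition state: the methoxycarbonyloxy member, 2.29 Å, and the 1,3-dioxolan-2-yl member, 2.31 Å, about the same; the acetoxymethyl member, 2.36 Å, and the ethoxy member, 2.37 Å, about the same; the ethoxycarbonyl member, 2.46 Å.

Does the N4-C8 distance go along with the barrier here?

Among the five members, in five of the seven pairs that differ in both, the lower barrier in electronic energy above the separated molecules at ωB97M-V/def2-TZVP//B3LYP-D3(BJ)/def2-SVP in the gas phase goes with the longer N4-C8 distance at the transition state, in the other two with the shorter: the two do not go one way together; in two further pairs the barrier differs though that distance does not.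

How evenly do the two forming bonds change within each member? Across the five members, in rising order of the synchronicity at the transition state: the ethoxycarbonyl member, 0.70; the acetoxymethyl member, 0.84, and the ethoxy member, 0.86, and the 1,3-dioxolan-2-yl member, 0.87, and the methoxycarbonyloxy member, 0.87, about the same.

Of the two new bonds in the ethoxycarbonyl member, which has come further? C9-C5 is further along than N4-C8 at the transition state of the ethoxycarbonyl member.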